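`C[C:5]#[N+:8][CH-:2][C:7](F)=[CH2:1]>>C[C:5]1=[N:8][CH:2]=[C:7](F)[CH2:1]1`

`CC(C)(C)[C:7](=[CH2:1])[CH-:2][N+:8]#[C:5]C>>CC(C)(C)[C:7]1=[CH:2][N:8]=[C:5](C)[CH2:1]1`

Taken from left to right as drawn, the one reaction is a 1,5-electrocyclisation of a C-vinyl nitrile ylide and so is the other.

The one change between the two structures is the group on C7: a fluorine atom in the fluoro member, a tert-butyl group in the tert-butyl member. On the left of each reaction stands an open chain with two formal charges, positive on the nitrogen N8 and negative on the carbon C2. C5 carries a methyl group and is triple-bonded to N8, N8 is joined to C2, C2 is joined to C7, and C7 is double-bonded to the methylene end C1. On the right stands a neutral five-membered ring. Its atoms run C5, N8, C2, C7, C1 and back to C5. The new bond on the right is C5-C1, between the nitrile carbon and the methylene end. No link between two atoms is gone, but three bonds are drawn differently: C5-N8 is triple on the left and double on the right, C2-C7 is single on the left and double on the right, and C7-C1 is double on the left and single on the right. The changed group sits directly on C7 on both sides. C7 is an atom whose bonds change, and it stands next to C1, one end of the new bond.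

The four numbers rest on the structures optimised at B3LYP-D3(BJ)/def2-SVP, on which the harmonic frequencies are computed at the same level; two reaction energies within 1.0 kcal/mol of each other are too close to call; otherwise the more negative one is named as the lower; the four reaction energies are computed at B3LYP-D3(BJ)/def2-SVP for the gas phase; both reaction energies are defined alike: the difference between the reactant and the product, each at its lowest located minimum, with the left-hand side subtracted; in the free energies the temperature is 298.15 K and each molecule is an ideal gas at 1 atm. For the reaction energy in electronic energy the calculation returns -36.7 kcal/mol for the fluoro member and -43.9 kcal/mol for the tert-butyl member: the tert-butyl member is lower in reaction energy by 7.2 kcal/mol. The fluoro member has a reaction energy of -33.0 kcal/mol in free energy, the tert-butyl member one of -40.8 kcal/mol, so that the tert-butyl member lies 7.8 kcal/mol lower. On paper, the tert-butyl member's reaction forwards and the fluoro member's backwards add up to an exchange, whose energy is the tert-butyl member's reaction energy less the fluoro member's. The step from electronic energy to free energy changes the reaction energy of the fluoro member by +3.7 kcal/mol and that of the tert-butyl member by +3.1 kcal/mol; that takes the difference from -7.2 kcal/mol to -7.8 kcal/mol: a change of 0.6 kcal/mol. For 112 pairs from 98 reactions of the class, a pair's difference changes by a median of 0.6 kcal/mol, against 3.9 kcal/mol for a reaction energy alone, both as sizes; in eight pairs out of ten the change is 1.1 kcal/mol or less; of 81 pairs with a lower member in electronic energy, that member is still the lower in free energy in 78, the other one in none, and the call is too close in 3; that count includes this pair. For one more pair from the class, the difference in electronic energy is kept as the estimate in free energy, with 1.1 kcal/mol either way covering eight cases out of ten; the ranking is kept in 78 of 81 ranked pairs; one reaction energy alone shifts by 3.9 kcal/mol in the median, at least double the 0.6 kcal/mol of a difference; agreement between the two settings is counted; the accuracy of the harmonic treatment is a separate matter. The rule, applied to this pair, misses by 0.6 kcal/mol, within the 1.1 kcal/mol allowed; and the tert-butyl member keeps the lower reaction energy from electronic energy to free energy.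

How often such an estimate holds was counted on some computed cases of the class; for further cases it may hold less often.

With the geometries unchanged, a better level, ωB97M-V/def2-TZVP, gives electronic reaction energies of -45.7 kcal/mol for the fluoro member and -52.4 kcal/mol for the tert-butyl member.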